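Student: How close can one get to the transition state of this fragmentation from the drawing alone, and how high is the climb?

Start with what the forecaster could see, and what stayed hidden. It had the drawn reaction, `C[C:4](=[CH2:8])[CH2:6][N:7](C=O)[CH3:5]>>O=C[N:7]=[CH2:5].C[C:4]([CH3:8])=[CH2:6]`, the list of bonds that change, the method and the medium. It had no energy, no distance and no bond order from the calculation.

The drawing already tells a good deal. In `[CH2:8]=[C:4](C)[CH2:6][N:7]([CH3:5])C=O` the nitrogen N7 carries three groups: a formyl group, a methyl group whose carbon is C5, and a methallyl group attached through C6. The atoms H5, C5, N7, C6, C4 and C8 can be arranged as a ring of six. Within that ring C8-H5 forms, H5-C5 breaks and C6-N7 breaks. In the same step C5-N7 rises to a double bond, C4-C6 rises to a double bond, and C8-C4 drops to a single bond. What leaves are two molecules, `C=NC=O` and `C=C(C)C`.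

Now the reasoning toward the guesses. The forecaster reasoned that the lone pair on nitrogen is shared with the formyl group, so that it would not be freely available to push out the allylic carbon. It thought that building the new carbon-nitrogen double bond would cost part of that amide conjugation. The forecaster judged that the methyl group on C4 and the allylic nature of the breaking carbon-nitrogen bond should each help somewhat. It mistook the C5 methyl group, whose C-H bonds are alpha to the amide nitrogen, for an unactivated one, and reasoned that taking a hydrogen from that group while cleaving a sigma bond would still be costly. For the geometry the forecaster pictured C6-N7 as stretched past its normal length but not yet broken. It expected the hydrogen to be roughly midway between its two carbons. The forecaster argued that bond making and bond breaking would be balanced at the saddle point, so that it should be central.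

Then the calculation. For the shape of the path, the path has a single stage, and the saddle point has a single imaginary frequency of 1084i cm-1. The geometry there shows 1.31 Å for C8-H5 and 1.46 Å for H5-C5 and 1.98 Å for C6-N7 at the transition state. To ask how far each bond has come we need a convention: by bond order is meant the Wiberg bond order in the IAO basis, by charge the IAO charge, at B3LYP-D3(BJ)/def2-SVP. On that scale C8-H5 stands at 57% of its change in bond order at the transition state, H5-C5 stands at 59% of its change in bond order and C6-N7 stands at 54% of its change in bond order. The calculation also gives a synchronicity of 0.97 at the transition state.

For the energies, barriers are counted from the minimum at the reactant end of the path; unless something else is named they are given in electronic energy, in the gas phase, at ωB97M-V/def2-TZVP//B3LYP-D3(BJ)/def2-SVP. The calculation gives a barrier of 63.5 kcal/mol in electronic energy above the minimum at the reactant end of the path at ωB97M-V/def2-TZVP//B3LYP-D3(BJ)/def2-SVP in the gas phase. The fragmentation itself comes out with a reaction energy of 26.1 kcal/mol in electronic energy between the minima at the two ends of the path at ωB97M-V/def2-TZVP//B3LYP-D3(BJ)/def2-SVP in the gas phase.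

Now the guesses, one at a time. On the forming bond to hydrogen, the blind forecast of 1.45 Å for C8-H5 at the transition state came out 0.14 Å too long, which counts as a hit. On the breaking bond to nitrogen, the forecast of 2.05 Å for C6-N7 came out 0.07 Å too long, which counts as a hit. On the look of the saddle point, the blind forecast that the transition state would be central holds: the saddle point is central. On the height of the climb, the blind forecast of 48.0 kcal/mol for the barrier in electronic energy above the minimum at the reactant end of the path at ωB97M-V/def2-TZVP//B3LYP-D3(BJ)/def2-SVP in the gas phase came out 15.5 kcal/mol too low.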